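The step `C[S@:4](=O)c1ccoc1.C1CC1[C:8](=[O:6])[O:3][OH:2]>>C[S:4](=O)(c1ccoc1)=[O:2].C1CC1[C:8]([OH:6])=[O:3]` makes S4-O2 and H2-O6 and breaks O2-H2 and O2-O3. Reading the drawn structures, O2 is the outer oxygen of the peroxy group in the peracid `[O:6]=[C:8]([O:3][OH:2])C1CC1`, and it carries H2. The sulfoxide `C[S@:4](=O)c1ccoc1` offers S4, which holds a methyl group, an oxygen and a five-membered ring. O2 ends on S4, and H2 ends on O6, the oxygen drawn double to C8 in the peracid. C8-O6 drops to a single bond and O3-C8 rises to a double bond. The three-membered ring on C8 and the five-membered ring on S4 carry none of the named atoms.

As drawn, from left to right, this step is an oxidation of a sulfoxide to a sulfone by a peracid. The barrier is computed for the neutral sulfoxide and the neutral peracid in the gas phase, so it gives no rate, and this step alone does not show how a sulfoxide compares with its sulfide.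

The saddle point and the minima on both sides were optimised at B3LYP-D3(BJ)/def2-SVP, the geometry's own level, and each of the four other levels is a single point on those geometries. This discussion concerns one saddle point at five levels and passes no verdict on any of them. How high is the barrier at each level, what does the reaction energy come to, and how far does each barrier lie from the one at the geometry's own level? What follows is electronic energy at B3LYP-D3(BJ)/def2-SVP in the gas phase, with each barrier counted from the separated molecules, wherever nothing else is named.

At the saddle point the calculation finds a barrier that comes to 4.4 kcal/mol above the separated molecules, in electronic energy at B3LYP-D3(BJ)/def2-SVP in the gas phase. The step as a whole carries a reaction energy that comes to -53.5 kcal/mol between the separate, relaxed molecules of the two sides, in electronic energy at B3LYP-D3(BJ)/def2-SVP in the gas phase.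

The first single point to take up keeps the basis set of the geometry's own level. What does the barrier come to there? This level yields a barrier that comes to 8.8 kcal/mol above the separated molecules, in electronic energy at B3LYP/def2-SVP//B3LYP-D3(BJ)/def2-SVP in the gas phase. For the step as a whole it assigns a reaction energy that comes to -52.4 kcal/mol between the separate, relaxed molecules of the two sides, in electronic energy at B3LYP/def2-SVP//B3LYP-D3(BJ)/def2-SVP in the gas phase. How far does that barrier stand from the starting figure? In electronic energy in the gas phase, the change from B3LYP-D3(BJ)/def2-SVP to B3LYP/def2-SVP//B3LYP-D3(BJ)/def2-SVP raises the barrier, counted from the separated molecules, by 4.4 kcal/mol.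

Two further levels share one functional and differ in basis set. What does each of them give, and how far apart from the geometry's own level does each barrier stand? The first of the pair yields a barrier that comes to 18.8 kcal/mol above the separated molecules, in electronic energy at M06-2X/6-31G(d)//B3LYP-D3(BJ)/def2-SVP in the gas phase. For the step as a whole it assigns a reaction energy that comes to -57.8 kcal/mol between the separate, relaxed molecules of the two sides, in electronic energy at M06-2X/6-31G(d)//B3LYP-D3(BJ)/def2-SVP in the gas phase. In electronic energy in the gas phase, the change from B3LYP-D3(BJ)/def2-SVP to M06-2X/6-31G(d)//B3LYP-D3(BJ)/def2-SVP raises the barrier, counted from the separated molecules, by 14.4 kcal/mol. The second of the pair yields a barrier that comes to 19.1 kcal/mol above the separated molecules, in electronic energy at M06-2X/6-311+G(d,p)//B3LYP-D3(BJ)/def2-SVP in the gas phase. Its figure for the step as a whole is a reaction energy that comes to -56.7 kcal/mol between the separate, relaxed molecules of the two sides, in electronic energy at M06-2X/6-311+G(d,p)//B3LYP-D3(BJ)/def2-SVP in the gas phase. In electronic energy in the gas phase, the change from B3LYP-D3(BJ)/def2-SVP to M06-2X/6-311+G(d,p)//B3LYP-D3(BJ)/def2-SVP raises the barrier, counted from the separated molecules, by 14.7 kcal/mol.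

And what of a level that shares neither its functional nor its basis set with the others? This last level yields a barrier that comes to 17.1 kcal/mol above the separated molecules, in electronic energy at ωB97M-V/def2-TZVP//B3LYP-D3(BJ)/def2-SVP in the gas phase. For the step as a whole it assigns a reaction energy that comes to -71.3 kcal/mol between the separate, relaxed molecules of the two sides, in electronic energy at ωB97M-V/def2-TZVP//B3LYP-D3(BJ)/def2-SVP in the gas phase. In electronic energy in the gas phase, the change from B3LYP-D3(BJ)/def2-SVP to ωB97M-V/def2-TZVP//B3LYP-D3(BJ)/def2-SVP raises the barrier, counted from the separated molecules, by 12.7 kcal/mol.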